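Start with the drawings. One ketone, `[O:4]=[C:7](c1ccccc1Cl)C(F)F`, carries a difluoromethyl group and a 2-chlorophenyl ring on its carbonyl carbon C7. The other, `CC(=O)OCC(=O)C(F)F`, keeps the difluoromethyl group and has an acetoxymethyl group where the ring was. The reducing partner in both cases is `[BH3-:3][NH3+:6]`, with the hydrogen H3 on boron B3 and the hydrogen H6 on nitrogen N6. The chlorinated case as drawn is `[BH3-:3][NH3+:6].FC(F)[C:7](c1ccccc1Cl)=[O:4]>>[BH2:3][NH2:6].FC(F)[C@H:7](c1ccccc1Cl)[OH:4]`. Reading the labels, H3-C7 forms and H6-O4 forms, while H6-N6 breaks and B3-H3 breaks. The group that varies sits directly on C7, the atom that takes up H3, and the carbonyl oxygen O4 next to it takes up H6. Everything else in the two reactions is the same. What does that one swap do to the barrier?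

The forecaster reasoned that a ring conjugated with the carbonyl would steady the ketone and that this gain would be forfeited as C7 pyramidalized. The ester oxygen of the acetoxymethyl group was expected to pull on C7 and make it more electrophilic, with no conjugation to give up. The forecaster concluded that the acetoxymethyl member would have the lower barrier. It guessed a size for the gap as well, and it reasoned that the ortho chlorine would partly offset the penalty of the ring.

Unless something else is named, an energy here is an electronic energy at ωB97M-V/def2-TZVP on geometries from B3LYP-D3(BJ)/def2-SVP in the gas phase, and a barrier is counted from the separated molecules. The blind forecast that the acetoxymethyl member would have the lower barrier holds: the barrier in electronic energy above the separated molecules at ωB97M-V/def2-TZVP//B3LYP-D3(BJ)/def2-SVP in the gas phase for the acetoxymethyl member, 0.2 kcal/mol, is lower than that for the 2-chlorophenyl member, 1.6 kcal/mol. On the size of the gap, the blind forecast of 2.5 kcal/mol for the gap by which the acetoxymethyl member would lie below the other, both barriers taken in electronic energy above the separated molecules at ωB97M-V/def2-TZVP//B3LYP-D3(BJ)/def2-SVP in the gas phase, came out 1.1 kcal/mol too large, which counts as a hit. In the calculation, the barrier in electronic energy above the separated molecules at ωB97M-V/def2-TZVP//B3LYP-D3(BJ)/def2-SVP in the gas phase of the acetoxymethyl member lies 1.4 kcal/mol below that of the 2-chlorophenyl member.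

Now the transition states, beginning at C7, where the groups differ. Bond orders are Wiberg bond orders in the IAO basis, at B3LYP-D3(BJ)/def2-SVP. The transition state is early in both members. The two members are about the same in the mean share of their change in bond order that the four forming and breaking bonds have made, the share of its change in bond order that H3-C7 has made, the share of its change in bond order that H6-N6 has made and the share of its change in bond order that B3-H3 has made, all at the transition state. The remaining bond is H6-O4, at the carbonyl oxygen. There, the share of its change in bond order that H6-O4 has made at the transition state of the acetoxymethyl member, 24%, is smaller than that at the transition state of the 2-chlorophenyl member, 30%.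

Each member also has its own internal picture. At the transition state of the 2-chlorophenyl member, H6-O4 is less advanced than B3-H3, and at the transition state of the 2-chlorophenyl member, H6-N6 is less advanced than B3-H3. B3-H3 is further along than H6-O4 at the transition state of the acetoxymethyl member, and at the transition state of the acetoxymethyl member, H6-N6 is less advanced than B3-H3. H6-O4 and H6-N6 are about equally far along at the transition state of the acetoxymethyl member, and H3-C7 is further along than H6-N6 at the transition state of the acetoxymethyl member.

How evenly do the four bonds change? The 2-chlorophenyl member shows a synchronicity of 0.86 at the transition state of the 2-chlorophenyl member, and the acetoxymethyl member shows a synchronicity of 0.81 at the transition state of the acetoxymethyl member.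

The step ends in the alcohol `O[C@@H](c1ccccc1Cl)C(F)F` or the alcohol `CC(=O)OC[C@H](O)C(F)F`, each with `BN` beside it. For these end points, the reaction energy in electronic energy between the separate, relaxed molecules of the two sides at ωB97M-V/def2-TZVP//B3LYP-D3(BJ)/def2-SVP in the gas phase for the 2-chlorophenyl member, -30.0 kcal/mol, and that for the acetoxymethyl member, -30.0 kcal/mol, are about the same. A second pair of barriers closes the comparison: the barrier in electronic energy above the separated molecules at B3LYP-D3(BJ)/def2-SVP in the gas phase for the 2-chlorophenyl member, -5.2 kcal/mol, is higher than that for the acetoxymethyl member, -7.0 kcal/mol.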